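Every bond stays put on both sides of the step: the methoxy-bearing, chlorinated benzene ring remains attached to the six-membered ring of the fused bicycle, and the methylene link to the second, chlorinated bicycle remains in place too. Here is the molecule: `O(C)c1c[c:8]([Cl:4])[c:9]([cH:10]c1)-[c:3]1[cH:2]ncc2nc(Cc3[nH]c4ccc(Cl)nc4n3)[cH:6][n:5]21`

The moving part is C3-C9, the single bond joining those rings. C3 belongs to the six-membered ring and sits beside bridgehead N5, while C9 belongs to the benzene ring. The step is a biaryl-type turn through the plane. Of the four atoms beside the axis, C8 bears a chlorine, C10 bears a hydrogen, N5 belongs to a fused ring and C2 bears a hydrogen. Going through the plane brings N5 past C10 and C2 past C8. A neural network potential named OrbMol v2 supplied the energies and geometries.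

Before any numbers came in, the forecaster noted that the side of the bond facing bridgehead N5 also faces H6 on the five-membered ring, and judged this passage the easier of the two, as sending chlorine against H6 looked far worse. The chlorine going past H2 was priced like the contact in an ortho-chlorinated biaryl. H10 coming up against H6 was thought to add to that bill, in the manner of a peri-substituted arylnaphthalene, although the five-membered ring splays H6 outward and in-plane bending of the ring bonds offered further relief, leaving a penalty smaller than in a true naphthalene. Conjugation between the rings was counted as a small gain at best, the electron-poor ring and the aryl ring being weakly coupled. The methoxy group and the distant side chain were set aside as remote from the contact zone. Adding all this up, the forecaster settled on a moderate barrier and a strongly twisted minimum stopping short of perpendicular, with some conjugation surviving and the chlorine sitting comfortably.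

Now for the calculation. Gas-phase electronic energy is meant, measured from the starting minimum. The step costs an 18.6 kcal/mol barrier. The barrier comes from one starting conformer. The energy column in my notes also lists 17.6 kcal/mol for the reverse step. Counted from the start, the final form is 1.0 kcal/mol higher. The guess of 10.0 kcal/mol for the barrier came out 8.6 kcal/mol too low.

Next comes the geometry, starting with the torsions. At the top of the barrier the twist about C3-C9 comes to 4°; it is about 70° in the starting form and about 75° in the final form. At the top of the barrier the torsion N5-C3-C9-C8 comes to 174°. For the twist at the start the guess was 68°, about 2° too narrow. The junction atoms go in the notes after that. C3-C9 runs from 1.48 Å through 1.50 Å at the top of the barrier to 1.48 Å. The angle N5-C3-C9 reads 123° at the top of the barrier, against 119° in the starting form and 118° in the final form. Then I write down the contacts. Where N5 passes C10, the nearest approach is H6···H10 at 1.62 Å. Where C2 passes C8, the nearest approach is H2···Cl4 at 2.22 Å. The potential approximates ωB97M-V with def2-TZVPD. One last line belongs at the bottom of the page. The passage with N5 facing C8 was not computed.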